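`C[C:2](C)([S@@+:9](c1ccc(C#N)cc1)[CH2-:5])[CH3:4]>>N#Cc1ccc([S:9][CH3:5])cc1.C[C:2](C)=[CH2:4]`

`C[C:2](C)([S@@+:9](c1ccoc1)[CH2-:5])[CH3:4]>>c1cc([S:9][CH3:5])co1.C[C:2](C)=[CH2:4]`

One class holds both reactions shown: taken from left to right as drawn, either one is an alpha',beta elimination of a free sulfonium ylide over five centres, the ylide carbon taking the beta hydrogen, giving an alkene and a sulfide.

One group is swapped between the two structures: the ring on S9, which is 4-cyanophenyl in the 4-cyanophenyl member and 3-furyl in the 3-furyl member. The left-hand side of each reaction holds one molecule, a sulfonium ylide. S9 carries a formal positive charge and is bonded to the ring, to the negatively charged carbon C5 and to C2 of a tert-butyl group, whose methyl carbon C4 bears H4. The right-hand side holds two neutral molecules, a methyl sulfide and isobutene. The H4-C5 bond is new, and C5 is now a methyl carbon on S9. The H4-C4 and C2-S9 bonds are gone. C4-C2 rises to a double bond, the one in isobutene. The changed group is bonded directly to S9, an atom that loses a bond, and it stands on S9 on both sides, in the sulfide on the right. In the 4-cyanophenyl member the cyano group is para to S9 on the ring. In the 3-furyl member the ring oxygen is one carbon removed from the ring carbon bonded to S9. The isobutene holds no part of the group.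

Lower means more negative or less positive, and a lower member is named only where the two differ by more than 1.0 kcal/mol; the four reaction energies are electronic energies, computed at B3LYP-D3(BJ)/def2-SVP; the four numbers rest on the structures optimised in the gas phase; both reaction energies are defined alike: the difference between the separate, relaxed molecules of the two sides, with the left-hand side subtracted.

The 4-cyanophenyl member's reaction energy in the gas phase amounts to -34.2 kcal/mol, the 3-furyl member's to -33.3 kcal/mol; neither is named as the lower, since 0.9 kcal/mol is too close to call.

The reaction energies in a conductor-like polarizable continuum model of acetonitrile are -35.0 kcal/mol (the 4-cyanophenyl member) and -33.7 kcal/mol (the 3-furyl member): the 4-cyanophenyl member is lower in reaction energy by 1.3 kcal/mol.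

The difference, the 3-furyl member's reaction energy less the 4-cyanophenyl member's, is itself a reaction energy: that of a formal exchange, the 3-furyl member's reaction run forwards and the 4-cyanophenyl member's run backwards.

Putting the conductor-like model of acetonitrile in place of the gas phase shifts the 4-cyanophenyl member's reaction energy by -0.8 kcal/mol and the 3-furyl member's by -0.4 kcal/mol: the difference goes from +0.9 kcal/mol to +1.3 kcal/mol, a change of 0.4 kcal/mol.

For this class the count runs over 45 pairs, which draw on 38 reactions: the median sizes are 0.8 kcal/mol for the shift of a reaction energy and 0.5 kcal/mol for the change of a difference; in eight pairs out of ten the change stays at 1.0 kcal/mol or less; 33 pairs can be ranked in the gas phase, and in the conductor-like model of acetonitrile the ranking is unchanged in 32, reversed in none and lost, as too close, in 1; this pair was itself counted for the class.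

Looking ahead to the next pair of this class, take the difference as it stands in the gas phase and use that value in the conductor-like model of acetonitrile: eight pairs out of ten stay within 1.0 kcal/mol; the ranking is kept in 32 of 33 ranked pairs; single reaction energies are shifted more, but less than twice as much: 0.8 kcal/mol against 0.5 kcal/mol in the median; agreement between the two settings is counted; the accuracy of the continuum model is a separate matter.

Held against that rule, this pair's difference changes by 0.4 kcal/mol, within the rule's 1.0 kcal/mol; the call is too close in the gas phase; in the conductor-like model of acetonitrile the lower reaction energy belongs to the 4-cyanophenyl member.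

How often such an estimate holds was counted on some computed cases of the class; for further cases it may hold less often.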